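The step is drawn as `O=C1C=C(Br)C(=O)[CH:1]=[CH:4]1.C[C:6](=[O:2])[O:9][OH:10]>>O=C1C=C(Br)C(=O)[C@@H:1]2[C@H:4]1[O:10]2.C[C:6]([OH:2])=[O:9]`, and on its left side C1 and C4 each bear one hydrogen and have a ring carbonyl carbon as a neighbour. As drawn, from left to right, this step is an epoxidation of an alkene by a peracid (the Prilezhaev reaction).

What carries these two carbons? A six-membered carbon ring with two ketone groups facing each other across it and two carbon-carbon double bonds. C4-C1 is one of those double bonds. The other bears a bromine on one carbon and a hydrogen on the other. The carbonyl carbon bonded to C1 is also bonded to the bromine-bearing carbon, and the carbonyl carbon bonded to C4 is also bonded to the hydrogen-bearing one. Neither C1 nor C4 bears bromine.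

What is the second molecule? It is peracetic acid. C6 bears a methyl group, a double bond to O2 and a single bond to O9. O9 is bonded to O10, and O10 bears H10.

Which bonds change? At the alkene, C4-O10 and C1-O10 are new bonds, and C4-C1 drops to a single bond. In the peracid, O10-O9 breaks and O10-H10 breaks, H10-O2 is a new bond, C6-O2 drops to a single bond and O9-C6 rises to a double bond.

What is new in the products? In `O=C1C(Br)=CC(=O)[C@@H:4]2[O:10][C@H:1]12` a three-membered ring of C1, C4 and O10 is fused to the six-membered ring, and C1 and C4 each now bear O10 beside their hydrogen and carbonyl neighbour. The peracid has become acetic acid, `C[C:6](=[O:9])[OH:2]`, with O9 as its carbonyl oxygen and O2 bearing the former H10.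

Barriers from the separated molecules, in electronic energy, in the gas phase, on geometries optimised at B3LYP-D3(BJ)/def2-SVP. -4.3 kcal/mol: by so much this step's barrier moves from B3LYP/def2-SVP, 22.1 kcal/mol, to B3LYP-D3(BJ)/def2-SVP, 17.8 kcal/mol. The 149 steps of its class computed alike show -4.3 kcal/mol in the median for that change, eight of ten between -5.4 kcal/mol and -3.5 kcal/mol: this step lies inside that span. The barrier at B3LYP/def2-SVP with the class's median added came within 1.1 kcal/mol of the barrier at B3LYP-D3(BJ)/def2-SVP in eight of ten or more of these steps: allow for as much on a next step of the class. Tried on this step: 17.8 kcal/mol expected, 17.8 kcal/mol found at B3LYP-D3(BJ)/def2-SVP: off by 0.0 kcal/mol, inside the allowance.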